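`[H]/[N:1]=[C:2](\C)[C:5](=O)[O:9]N`

Three bonds are made or broken here: C5-N1 forms, C2-O9 forms, and C5-O9 breaks. The starting structure is `[H]/[N:1]=[C:2](\C)[C:5](=O)[O:9]N`, an imine whose carbon C2 carries a methyl group and the carbonyl carbon C5; C5 in turn holds the oxygen O9, and O9 bears an amino group. The product is `C[C:2]1([O:9]N)[NH:1][C:5]1=O`. In it N1, C2 and C5 make up a three-membered ring, the carbonyl oxygen is still on C5, and O9 with its amino group now sits on C2. As drawn, C2-N1 drops to a single bond.

So O9 moves from one carbon to its neighbour while the nitrogen closes onto the carbon that O9 leaves. The reacting atoms N1, C2, C5 and O9 form a ring of four atoms at the transition state. What has to be known before anything is claimed about this path? Where do the atoms stand at the start of the stretch in which the bonds change? How high is the top, and where does it lie? Does O9 reach C2 while it leaves C5, or is there an order?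

Two conventions come in ahead of any number. On energies, energies are given in electronic energy at B3LYP-D3(BJ)/def2-SVP in the gas phase, unless something else is named, and a barrier is counted from the minimum at the reactant end of the path. On bonding, the bond orders are of Wiberg's kind, in the IAO basis and the charges are IAO charges.

The place to look at the reactant end is the pair of open distances, from N1 to C5 and from O9 to C2, beside the bond that still holds O9. In the calculation, 1% into the stretch of the path in which the bonds change, the electronic energy at B3LYP-D3(BJ)/def2-SVP in the gas phase stands at 22.7 kcal/mol above the minimum at the reactant end of the path; C5-N1 is 2.21 Å long (bond order 0.05), C2-O9 is 2.19 Å long (0.04), C5-O9 is 1.38 Å long (0.97).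

Next question: where is the summit? On the computed path the transition state lies at 59% of the stretch of the path in which the bonds change. How high is it? The path's own top amounts to a 78.2 kcal/mol barrier in electronic energy above the minimum at the reactant end of the path at B3LYP-D3(BJ)/def2-SVP in the gas phase. A sceptic asks for a second opinion on the same geometries, and that opinion is an 81.5 kcal/mol barrier in electronic energy above the minimum at the reactant end of the path at ωB97M-V/def2-TZVP//B3LYP-D3(BJ)/def2-SVP in the gas phase.

Now the sequence. Two bonds involve O9, the old one and the new one. Which of them moves ahead of the other? By the bond orders, along the path C5-O9 changes before C2-O9. The ring closure by nitrogen can be set against the same new bond to oxygen, and along the path C2-O9 lags behind C5-N1. Is there a pause anywhere between these events? The profile says that the path runs in one stage.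

What remains to be seen lies beyond the summit, on the product side. The thing to inspect there is how O9 stands between its two carbons, and how the ring bond from nitrogen looks. The optimised path shows that 76% into the stretch of the path in which the bonds change, the electronic energy at B3LYP-D3(BJ)/def2-SVP in the gas phase stands at 70.3 kcal/mol above the minimum at the reactant end of the path; C5-N1 is 1.45 Å long (bond order 0.91), C2-O9 is 1.84 Å long (0.54), C5-O9 is 2.01 Å long (0.15).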